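I start from the bonds in `O=[S:9]1(=O)[CH2:4][C:6](Cl)=[CH:7][C@H:2]1c1ccccc1>>O=[S:9]=O.Cl[C:6](=[CH2:4])/[CH:7]=[CH:2]\c1ccccc1`. C4-S9 and C2-S9 have to break, two bonds, both to S9. C4-C6 rises to a double bond. C7-C2 rises to a double bond. C6-C7 drops to a single bond. The ring as drawn holds S9, C4, C6, C7 and C2, five atoms. Chlorine is on C6 and the phenyl group is on C2. S9 leaves with its two oxygens. That settles what the drawing can tell me.

The step drawn here, read from left to right, is a cheletropic loss of sulfur dioxide from a 3-sulfolene to a diene.

The drawing leaves three questions open. How high is the barrier? What does the reaction energy come to? How far do these two numbers differ from level to level? The saddle point and the minima on both sides were optimised at B3LYP-D3(BJ)/def2-SVP. Every other level I use is a single point on those geometries.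

The level is B3LYP-D3(BJ)/def2-SVP in the gas phase and the energies are given in electronic energy, unless something else is named; a barrier is counted from the reactant at its lowest located minimum.

I begin with the level of the geometry. The calculation gives a barrier in electronic energy above the reactant at its lowest located minimum at B3LYP-D3(BJ)/def2-SVP in the gas phase that comes to 19.0 kcal/mol. Between the two sides I note a 9.2 kcal/mol reaction energy in electronic energy between the separate, relaxed molecules of the two sides at B3LYP-D3(BJ)/def2-SVP in the gas phase.

Now I change the basis set and keep the functional. On the same geometries I get a barrier in electronic energy above the reactant at its lowest located minimum at B3LYP-D3(BJ)/6-31G(d)//B3LYP-D3(BJ)/def2-SVP in the gas phase that comes to 21.4 kcal/mol. I write the shift down at once: going from B3LYP-D3(BJ)/def2-SVP to B3LYP-D3(BJ)/6-31G(d)//B3LYP-D3(BJ)/def2-SVP, in electronic energy in the gas phase, raises the barrier, counted from the reactant at its lowest located minimum, by 2.3 kcal/mol. For the two sides I have a 12.1 kcal/mol reaction energy in electronic energy between the separate, relaxed molecules of the two sides at B3LYP-D3(BJ)/6-31G(d)//B3LYP-D3(BJ)/def2-SVP in the gas phase.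

The next level shares that basis set and brings another functional. Here I find a barrier in electronic energy above the reactant at its lowest located minimum at M06-2X/6-31G(d)//B3LYP-D3(BJ)/def2-SVP in the gas phase that comes to 29.9 kcal/mol. Against the level of the geometry, going from B3LYP-D3(BJ)/def2-SVP to M06-2X/6-31G(d)//B3LYP-D3(BJ)/def2-SVP, in electronic energy in the gas phase, raises the barrier, counted from the reactant at its lowest located minimum, by 10.8 kcal/mol. The two sides are separated by a 15.4 kcal/mol reaction energy in electronic energy between the separate, relaxed molecules of the two sides at M06-2X/6-31G(d)//B3LYP-D3(BJ)/def2-SVP in the gas phase.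

One level remains, with its own functional and its own basis set. On those geometries I arrive at a barrier in electronic energy above the reactant at its lowest located minimum at ωB97X-D/def2-TZVP//B3LYP-D3(BJ)/def2-SVP in the gas phase that comes to 34.0 kcal/mol. The two sides now show a 16.5 kcal/mol reaction energy in electronic energy between the separate, relaxed molecules of the two sides at ωB97X-D/def2-TZVP//B3LYP-D3(BJ)/def2-SVP in the gas phase. I close with the shift: going from B3LYP-D3(BJ)/def2-SVP to ωB97X-D/def2-TZVP//B3LYP-D3(BJ)/def2-SVP, in electronic energy in the gas phase, raises the barrier, counted from the reactant at its lowest located minimum, by 15.0 kcal/mol.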